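`C=CC[N:5]=[N+:2]=[N-:1].COC(=O)OC[C:3]#[CH:6]`

What sits on the reacting atoms? N5 of the azide carries the allyl group, N2 stands between N5 and N1, and N1 is the open end of the chain. On the alkyne, C6 bears a hydrogen. C3 bears a methylene group, which in turn carries the methyl carbonate group. The reaction as drawn is `C=CC[N:5]=[N+:2]=[N-:1].COC(=O)OC[C:3]#[CH:6]>>C=CC[n:5]1[n:2][n:1][c:3](COC(=O)OC)[cH:6]1`. The step drawn here, read from left to right, is a 1,3-dipolar cycloaddition of an azide to an alkyne.

Which bonds must form? Two bonds form, N5-C6 and N1-C3. The ring of the product holds five atoms.

How high should the climb be? The forecaster reasoned that neither partner had a strongly activating group on the reacting atoms. The allyl group should do little electronically. The forecaster argued that the carbonate stood one carbon removed from the triple bond and would pull on it only weakly. The forecaster concluded that the alkyne would be essentially unactivated and that the barrier would be an ordinary one for such a partner.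

And the other end of the path? The forecaster reasoned that two new bonds and a delocalized ring would outweigh the lost cumulated bonds of the azide, and it expected a strongly exothermic step.

So how high is the barrier? Unless something else is named, an energy here is an electronic energy at ωB97M-V/def2-TZVP on geometries from B3LYP-D3(BJ)/def2-SVP in the gas phase and a barrier is counted from the separated molecules. The calculation finds a barrier of 17.0 kcal/mol at ωB97M-V/def2-TZVP//B3LYP-D3(BJ)/def2-SVP in the gas phase, in electronic energy, above the separated molecules. The blind forecast of 26.0 kcal/mol for the barrier in electronic energy above the separated molecules at ωB97M-V/def2-TZVP//B3LYP-D3(BJ)/def2-SVP in the gas phase turned out 9.0 kcal/mol too high.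

From where is that climb counted? The two partners can also meet in a complex, and that minimum is a second zero. This zero yields a barrier of 21.4 kcal/mol at ωB97M-V/def2-TZVP//B3LYP-D3(BJ)/def2-SVP in the gas phase, in electronic energy, above the complex of the two partners. The geometry's own level offers a view of the gap between the two zeros. Counted from the complex of the two partners the barrier in electronic energy at B3LYP-D3(BJ)/def2-SVP in the gas phase is 6.8 kcal/mol higher than counted from the separated molecules. One caution: in a basis of this size each partner borrows the other's basis functions once the two are close, which lowers the complex and the transition state by a few kcal/mol against the separated molecules (basis-set superposition).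

What do other levels make of the same geometries? Side by side, the barrier in electronic energy above the separated molecules in the gas phase, always with the saddle point and the minima on both sides as optimised at B3LYP-D3(BJ)/def2-SVP, comes to 11.1 kcal/mol at B3LYP-D3(BJ)/def2-SVP, 15.5 kcal/mol at B3LYP-D3(BJ)/def2-TZVP, 14.7 kcal/mol at M06-2X/6-31G(d), 10.7 kcal/mol at PBE0-D3(BJ)/def2-SVP and 17.0 kcal/mol at ωB97M-V/def2-TZVP. The first comparison keeps the functional: in electronic energy in the gas phase, the change from B3LYP-D3(BJ)/def2-SVP to B3LYP-D3(BJ)/def2-TZVP//B3LYP-D3(BJ)/def2-SVP raises the barrier, counted from the separated molecules, by 4.4 kcal/mol. Changing functional and basis at once, in electronic energy in the gas phase, the change from B3LYP-D3(BJ)/def2-SVP to M06-2X/6-31G(d)//B3LYP-D3(BJ)/def2-SVP raises the barrier, counted from the separated molecules, by 3.6 kcal/mol. Staying with the basis of the geometry, in electronic energy in the gas phase, the change from B3LYP-D3(BJ)/def2-SVP to PBE0-D3(BJ)/def2-SVP//B3LYP-D3(BJ)/def2-SVP moves the barrier, counted from the separated molecules, by 0.4 kcal/mol: the two values count as about the same.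

What does a surrounding continuum do to the climb? Going from the gas phase to a conductor-like polarizable continuum model of toluene at B3LYP-D3(BJ)/def2-SVP, in electronic energy, raises the barrier, counted from the separated molecules, by 1.2 kcal/mol, while going from the gas phase to the SMD (solvation model based on density) continuum model of toluene at B3LYP-D3(BJ)/def2-SVP, in electronic energy, moves the barrier, counted from the separated molecules, by 0.2 kcal/mol: the two values count as about the same. With the other medium, going from the gas phase to a conductor-like polarizable continuum model of acetonitrile at B3LYP-D3(BJ)/def2-SVP, in electronic energy, raises the barrier, counted from the separated molecules, by 2.0 kcal/mol, while going from the gas phase to the SMD (solvation model based on density) continuum model of acetonitrile at B3LYP-D3(BJ)/def2-SVP, in electronic energy, moves the barrier, counted from the separated molecules, by 0.7 kcal/mol: the two values count as about the same.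

Where does the step lead? The step delivers a reaction energy of -72.8 kcal/mol at ωB97M-V/def2-TZVP//B3LYP-D3(BJ)/def2-SVP in the gas phase, in electronic energy, between the minima at the two ends of the path. The calculation adds a reaction energy of -71.1 kcal/mol at B3LYP-D3(BJ)/def2-SVP in the gas phase, in electronic energy, between the minima at the two ends of the path. The two sides show a reaction energy of -79.1 kcal/mol at ωB97M-V/def2-TZVP//B3LYP-D3(BJ)/def2-SVP in the gas phase, in electronic energy, between the separate, relaxed molecules of the two sides. The blind forecast of -62.0 kcal/mol for the reaction energy in electronic energy between the separate, relaxed molecules of the two sides at ωB97M-V/def2-TZVP//B3LYP-D3(BJ)/def2-SVP in the gas phase turned out 17.1 kcal/mol too high.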